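Question: how high is the barrier for closing `Nc1cc(N)c(N)[nH]1` to `NC1=C[C@]2(N)N[C@]12N`, and what does the transition state look like?

The forecaster could see the two structures, the bonds that change, and the level and medium that were asked for; it could see no energy, no length and no bond order. The labelled reaction is `N[c:9]1[cH:2][c:1](N)[nH][c:6]1N>>N[C:9]1=[CH:2][C@:1]2(N)N[C@:6]12N`. In the reactant, C1 and C6 are the two ring carbons on either side of the ring nitrogen, and each carries an amino group. In the product these two carbons are joined, so that C6-C1 forms. That bond closes a three-membered ring with the nitrogen, and this ring shares the C6-C1 edge with a four-membered ring made of C1, C2, C9 and C6. C9 keeps its amino group and is drawn with a double bond to C2. No bond of the drawn reactant breaks.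

The forecaster reasoned that two penalties would stack up. It reasoned that the delocalized ring of the reactant would be given up entirely, and that the product would keep only one isolated double bond. It thought that the two small rings sharing an edge would be costly at C1 and C6. The amino groups were expected to help, but the forecaster judged that their help would count for little beside the two penalties. The forecaster concluded that the step should be strongly uphill. From this the forecaster inferred that the transition state should look like the product, and that the two carbons should already stand close together at the saddle point. It expected the barrier to lie above the reaction energy.

Now the calculation. On the course of the path, the path has a single stage. The geometry at the saddle point shows C6-C1 measuring 1.85 Å at the transition state, and the path ends with C6-C1 measuring 1.48 Å at the product end of the path. A word on terms comes next: by bond order is meant the Wiberg bond order in the IAO basis, by charge the IAO charge, at B3LYP-D3(BJ)/def2-SVP. The calculation gives C6-C1 with a bond order of 0.49 at the transition state, and C6-C1 has made 49% of its change in bond order. Around the four-membered ring it gives C6-C9 with a bond order of 1.03, C9-C2 with a bond order of 1.61 and C1-C2 with a bond order of 0.98. The charges on the two carbons that join can be read at both places. The calculation gives C6 with a charge of 0.05 e at the reactant end of the path and C1 with a charge of 0.17 e. At the saddle point it gives C6 with a charge of -0.06 e at the transition state and C1 with a charge of 0.30 e.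

For the energies a convention is needed: barriers are counted from the minimum at the reactant end of the path; unless something else is named they are given in electronic energy, in the gas phase, at ωB97M-V/def2-TZVP//B3LYP-D3(BJ)/def2-SVP. The calculation gives a reaction energy of 64.6 kcal/mol in electronic energy between the minima at the two ends of the path at ωB97M-V/def2-TZVP//B3LYP-D3(BJ)/def2-SVP in the gas phase. As for the height of the saddle point, the same saddle point gives a barrier in electronic energy above the minimum at the reactant end of the path in the gas phase of 81.0 kcal/mol at B3LYP-D3(BJ)/def2-SVP, 79.0 kcal/mol at M06-2X/def2-TZVP and 78.4 kcal/mol at ωB97M-V/def2-TZVP.

The verdicts follow item by item. On the length of the new bond, the blind forecast of 1.85 Å for C6-C1 at the transition state came out exactly right, which counts as a hit. On the place of the saddle point along the path, the blind forecast that the transition state would be late does not hold: this is a central transition state. On the height, the blind forecast of 68.0 kcal/mol for the barrier in electronic energy above the minimum at the reactant end of the path at ωB97M-V/def2-TZVP//B3LYP-D3(BJ)/def2-SVP in the gas phase came out 10.4 kcal/mol too low.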